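How high is the barrier of this step, and what exactly is that number counted from?

Start with the groups around the reacting atoms, as drawn: `C[C:1]([CH:8]=[CH2:4])=[CH2:9].O=[N+]([O-])[C:3]#[C:2]C(F)(F)F>>C[C:1]1=[CH:8][CH2:4][C:2](C(F)(F)F)=[C:3]([N+](=O)[O-])[CH2:9]1`. C1 carries a methyl group and stands between C8 and C9, and C4 and C9 are the methylene ends. C3 carries the nitro group, while C2, its partner in the triple bond, carries the trifluoromethyl group. Two bonds form, C4-C2 and C9-C3, closing a ring of six atoms. C4-C8 drops to a single bond, C1-C9 drops to a single bond, and C8-C1 rises to a double bond. C2-C3, drawn triple on the left, is drawn double on the right. The step drawn here, read from left to right, is a Diels-Alder reaction with an alkyne as the dienophile.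

The forecaster reasoned that the methyl group and the two groups on the alkyne would narrow the frontier orbital gap. That should put the barrier below that of an unactivated diene and alkyne. The forecaster expected poorer orbital overlap at an alkyne and the trifluoromethyl group near the forming bond to keep the barrier from being very low. The forecaster reasoned that turning a triple bond into a double bond would make the step strongly exothermic.

Now for the number itself. Unless something else is named, an energy here is an electronic energy at ωB97M-V/def2-TZVP on geometries from B3LYP-D3(BJ)/def2-SVP in the gas phase and a barrier is counted from the separated molecules. The calculation gives a barrier of 8.1 kcal/mol at ωB97M-V/def2-TZVP//B3LYP-D3(BJ)/def2-SVP in the gas phase, in electronic energy, above the separated molecules. The blind forecast of 15.0 kcal/mol for the barrier in electronic energy above the separated molecules at ωB97M-V/def2-TZVP//B3LYP-D3(BJ)/def2-SVP in the gas phase proved 6.9 kcal/mol too high.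

The other starting point is the complex of the two partners, the minimum at the reactant end of the path. From that minimum there stands a barrier of 11.6 kcal/mol at ωB97M-V/def2-TZVP//B3LYP-D3(BJ)/def2-SVP in the gas phase, in electronic energy, above the complex of the two partners. The distance between the two zeros can be read at the level of the geometries as well. Counted from the complex of the two partners the barrier in electronic energy at B3LYP-D3(BJ)/def2-SVP in the gas phase is 5.3 kcal/mol higher than counted from the separated molecules. The depth of the complex is no sharp number here: in a double-zeta basis close partners borrow each other's basis functions, and that lowers both the complex and the transition state by a few kcal/mol against the separated molecules.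

Next, keep the structures and change the method. Level after level on the same structures (the saddle point and the minima on both sides, from B3LYP-D3(BJ)/def2-SVP), the barrier in electronic energy above the separated molecules in the gas phase reads 2.8 kcal/mol at B3LYP-D3(BJ)/def2-SVP, 5.3 kcal/mol at M06-2X/6-311+G(d,p), 7.9 kcal/mol at M06-2X/def2-TZVP, 4.1 kcal/mol at PBE0-D3(BJ)/def2-TZVP and 8.1 kcal/mol at ωB97M-V/def2-TZVP. Taking the geometry's own level as the reference, in electronic energy in the gas phase, the change from B3LYP-D3(BJ)/def2-SVP to M06-2X/6-311+G(d,p)//B3LYP-D3(BJ)/def2-SVP raises the barrier, counted from the separated molecules, by 2.5 kcal/mol. With the same reference, in electronic energy in the gas phase, the change from B3LYP-D3(BJ)/def2-SVP to M06-2X/def2-TZVP//B3LYP-D3(BJ)/def2-SVP raises the barrier, counted from the separated molecules, by 5.1 kcal/mol. The remaining comparison is this one: in electronic energy in the gas phase, the change from B3LYP-D3(BJ)/def2-SVP to PBE0-D3(BJ)/def2-TZVP//B3LYP-D3(BJ)/def2-SVP raises the barrier, counted from the separated molecules, by 1.3 kcal/mol.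

The last thing to vary is what surrounds the molecules. The barrier, counted from the separated molecules, moves by 0.6 kcal/mol on the way from the gas phase into a conductor-like polarizable continuum model of toluene, at B3LYP-D3(BJ)/def2-SVP, in electronic energy: the two values count as about the same. The barrier, counted from the separated molecules, moves by 0.8 kcal/mol on the way from the gas phase into the SMD (solvation model based on density) continuum model of toluene, at B3LYP-D3(BJ)/def2-SVP, in electronic energy: the two values count as about the same. Next comes the second solvent, where the barrier, counted from the separated molecules, falls by 1.1 kcal/mol on the way from the gas phase into a conductor-like polarizable continuum model of acetonitrile, at B3LYP-D3(BJ)/def2-SVP, in electronic energy, and the barrier, counted from the separated molecules, falls by 1.8 kcal/mol on the way from the gas phase into the SMD (solvation model based on density) continuum model of acetonitrile, at B3LYP-D3(BJ)/def2-SVP, in electronic energy.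

That leaves the place where the step leads. The blind forecast of -52.0 kcal/mol for the reaction energy in electronic energy between the separate, relaxed molecules of the two sides at ωB97M-V/def2-TZVP//B3LYP-D3(BJ)/def2-SVP in the gas phase proved 35.3 kcal/mol too high. The step has a -87.3 kcal/mol reaction energy at ωB97M-V/def2-TZVP//B3LYP-D3(BJ)/def2-SVP in the gas phase, in electronic energy, between the separate, relaxed molecules of the two sides. The path has a -83.8 kcal/mol reaction energy at ωB97M-V/def2-TZVP//B3LYP-D3(BJ)/def2-SVP in the gas phase, in electronic energy, between the minima at the two ends of the path. The geometry's own level gives a -83.0 kcal/mol reaction energy at B3LYP-D3(BJ)/def2-SVP in the gas phase, in electronic energy, between the minima at the two ends of the path.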